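`C[Si](C)(C)C[C:7](=O)[O:1]/[CH:9]=[CH:2]\[CH:3]=[N:4]\C>>C[Si](C)(C)C[C:7](=O)[N:4](C)/[CH:3]=[CH:2]\[CH:9]=[O:1]`

`CC(C)C[C:7](=O)[O:1]/[CH:9]=[CH:2]\[CH:3]=[N:4]\C>>CC(C)C[C:7](=O)[N:4](C)/[CH:3]=[CH:2]\[CH:9]=[O:1]`

One class holds both reactions shown: taken from left to right as drawn, either one is a 1,5-shift of an acyl group from oxygen to nitrogen.

The (trimethylsilyl)methyl member and the isobutyl member share one labelled chain: O1, C9, C2, C3, N4, with a methyl group on N4 and the acyl carbon C7 attached at one end. On the left-hand side of each stands an enol ester that also has an imine: C7 carries its carbonyl oxygen and is bonded to O1, O1 is bonded to C9, C9 and C2 are joined by a double bond, and C3 and N4 by the double bond of the imine. On the right-hand side stands an amide, with C7 on N4, that also has an aldehyde at C9. The new bond is N4-C7, and O1-C7 is lost. Along the chain, C9-O1 rises to a double bond and C3-C2 rises to a double bond, while C2-C9 drops to a single bond and N4-C3 drops to a single bond. The one changed group sits on C7, an atom whose bonds change, on both sides. It starts with a methylene carbon. In the (trimethylsilyl)methyl member that methylene carries a silicon atom with three methyl groups; in the isobutyl member it carries a carbon with two methyl groups and one hydrogen.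

Right-hand side less left-hand side, taken between the reactant and the product, each at its lowest located minimum: that is either member's reaction energy; reactants and products keep their gas-phase structures, and the solvent model is applied to these in a single-point calculation; neither the kind of energy nor the level changes: each number is an electronic reaction energy at B3LYP-D3(BJ)/def2-SVP; two reaction energies within 1.0 kcal/mol of each other are too close to call; otherwise the more negative one is named as the lower. The (trimethylsilyl)methyl member has a reaction energy of -6.1 kcal/mol in the gas phase, the isobutyl member one of -7.9 kcal/mol; the isobutyl member's reaction energy is the lower of the two, by 1.8 kcal/mol. In a conductor-like polarizable continuum model of toluene, -8.0 kcal/mol is computed as the reaction energy of the (trimethylsilyl)methyl member, -9.4 kcal/mol as that of the isobutyl member; the isobutyl member's reaction energy is the lower of the two, by 1.4 kcal/mol. Run the isobutyl member's reaction forwards and the (trimethylsilyl)methyl member's backwards, on paper: the energy of that exchange is the isobutyl member's reaction energy less the (trimethylsilyl)methyl member's. Putting the conductor-like model of toluene in place of the gas phase shifts the (trimethylsilyl)methyl member's reaction energy by -1.9 kcal/mol and the isobutyl member's by -1.5 kcal/mol; the difference was -1.8 kcal/mol and becomes -1.4 kcal/mol: a change of 0.4 kcal/mol. For 168 pairs from 147 reactions of the class, by size, reaction energies shift by 1.0 kcal/mol in the median and differences change by 0.6 kcal/mol; eight in ten differences change by no more than 1.2 kcal/mol; a lower member is named in the gas phase in 107 pairs; in the conductor-like model of toluene that member stays lower in 95, gives way in none, and the call is too close in 12; that count includes this pair. Given a further pair from this class, the difference in the gas phase is kept as the estimate in the conductor-like model of toluene, with 1.2 kcal/mol either way covering eight cases out of ten; of the 107 ranked pairs the ranking survives in 95; the 0.6 kcal/mol of a difference compares with 1.0 kcal/mol for a reaction energy on its own: larger, though not double; agreement between the two settings is counted; the accuracy of the continuum model is a separate matter. The rule, applied to this pair, misses by 0.4 kcal/mol, within the 1.2 kcal/mol allowed; and the isobutyl member keeps the lower reaction energy from the gas phase to the conductor-like model of toluene.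

How often such an estimate holds was counted on some computed cases of the class; for further cases it may hold less often.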